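`CC(=O)OC[N+:1]([BH-:7](C)C)=[CH2:2]>>CC(=O)OC[N:1]([B:7](C)C)[CH3:2]`

`COC(=O)C[N+:1]([BH-:7](C)C)=[CH2:2]>>COC(=O)C[N:1]([B:7](C)C)[CH3:2]`

One class holds both reactions shown: taken from left to right as drawn, either one is a hydride shift from boron to carbon in the Lewis adduct of a borane and an imine.

The single change between the two structures is the group on N1: an acetoxymethyl group in the acetoxymethyl member, a (methoxycarbonyl)methyl group in the (methoxycarbonyl)methyl member. In the acetoxymethyl member, the methylene carbon bound to N1 carries the oxygen of an acetate ester; in the (methoxycarbonyl)methyl member, that methylene carbon carries the carbonyl carbon of a methyl ester. On the left-hand side of each reaction stands the adduct: N1 bears a formal positive charge and a double bond to the methylene end C2, while B7 bears a formal negative charge, two methyl groups and H7. On the right-hand side stands a molecule with no formal charges, in which C2 is a methyl group on N1 and B7 is a boron atom with three substituents. In both members the H7-C2 bond is new, the B7-H7 bond is gone, and C2-N1 drops to a single bond. The varied group stands on N1 on each side: on an atom whose bonds change, next to C2 and B7, with its ester function further off.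

Reactants and products keep the structures optimised at B3LYP-D3(BJ)/def2-SVP, at whichever level their energy is computed; for both members the reaction energy is taken between the reactant and the product, each at its lowest located minimum, right-hand side less left-hand side; gas phase and electronic energy are common to the four reaction energies; lower means further towards the negative; at 1.0 kcal/mol or less apart, two reaction energies are too close to call.

The acetoxymethyl member's reaction energy at B3LYP-D3(BJ)/def2-SVP amounts to -39.8 kcal/mol, the (methoxycarbonyl)methyl member's to -37.0 kcal/mol; the acetoxymethyl member's reaction energy is the lower of the two, by 2.8 kcal/mol.

At ωB97M-V/def2-TZVP, -39.5 kcal/mol is computed as the reaction energy of the acetoxymethyl member, -37.0 kcal/mol as that of the (methoxycarbonyl)methyl member; the difference comes to 2.5 kcal/mol, and the lower value belongs to the acetoxymethyl member.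

The difference, the (methoxycarbonyl)methyl member's reaction energy less the acetoxymethyl member's, is what a formal exchange would cost or give: the (methoxycarbonyl)methyl member's reaction forwards together with the acetoxymethyl member's backwards.

Putting ωB97M-V/def2-TZVP in place of B3LYP-D3(BJ)/def2-SVP shifts the acetoxymethyl member's reaction energy by +0.3 kcal/mol and the (methoxycarbonyl)methyl member's by 0.0 kcal/mol; the difference reads +2.8 kcal/mol at B3LYP-D3(BJ)/def2-SVP and +2.5 kcal/mol at ωB97M-V/def2-TZVP and so changes by 0.3 kcal/mol.

For 130 counted pairs from 95 reactions of the class, the median shift of a reaction energy is 0.3 kcal/mol in size, the median change of a difference 0.3 kcal/mol; eight in ten differences change by 0.6 kcal/mol or less; a lower member can be named at B3LYP-D3(BJ)/def2-SVP in 86 pairs: at ωB97M-V/def2-TZVP the same member is lower in 79, the other in none, and the call is too close in 7; this pair is one of the pairs counted for the class.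

If a further pair from the class is to be judged, carry the difference at B3LYP-D3(BJ)/def2-SVP over unchanged; eight times out of ten the difference at ωB97M-V/def2-TZVP lies within 0.6 kcal/mol of that; the lower member stays the lower in 79 of 86 pairs that can be ranked; single reaction energies are shifted no more than differences in this class: 0.3 kcal/mol against 0.3 kcal/mol in the median; the accuracy of either level is not what these counts test.

This pair's own difference changes by 0.3 kcal/mol between the two settings, within the rule's 0.6 kcal/mol; the acetoxymethyl member stays the lower member, at B3LYP-D3(BJ)/def2-SVP and at ωB97M-V/def2-TZVP.

How often such an estimate holds was counted on some computed cases of the class; for further cases it may hold less often.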